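What comes to mind first on seeing `N1C[C@H]2N(c3c[n:2]cc(c3)O)C[C@@H]1C2.c1cc(ccc1[CH2:9][Br:1])F>>N1[C@@H]2CN([C@@H](C2)C1)c1c[n+:2](cc(c1)O)[CH2:9]c1ccc(F)cc1.[Br-:1]`? The forecaster pictured the lone pair of N2 attacking C9 from the back, with two neutral molecules becoming an ion pair. What happens here is a displacement of halide from an alkyl halide by a pyridine-type nitrogen. The substrate `C1[C@@H]2C[C@@H](CN2)N1c1cc(c[n:2]c1)O` bears a hydroxyl group and a bicyclic amino group on its ring, and the fluorobenzyl bromide `Fc1ccc([CH2:9][Br:1])cc1` bears bromine on C9. In the products N2 carries a formal positive charge and bromine stands alone as bromide. One bond forms, N2-C9, and one breaks, C9-Br1.

What has to be known first is the height of the barrier. The forecaster argued that charge separation should be poorly rewarded here, making for a steep climb. The forecaster thought the bicyclic amino group should stabilise the charge developing on the ring. It reasoned that the hydroxyl group should add a little help or do little harm. The forecaster judged that the benzylic carbon should be a good substitution centre and that bromide should be a good leaving group. The forecaster concluded that these features should lower the barrier, while the cost of charge separation should remain.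

What about the two changing bonds? The forecaster expected the carbon-bromine bond to be clearly stretched at the saddle point. It expected the forming nitrogen-carbon bond to be fairly advanced but long for a benzylic centre.

Now the calculation. Coordinates and energies were taken from a neural network potential, OrbMol v2. The scale is gas-phase electronic energy, from the isolated molecules, if nothing else is said. How high is the barrier, then? The calculation shows a barrier of 20.7 kcal/mol. The blind guess of 19.0 kcal/mol for the barrier lay 1.7 kcal/mol too low. The barrier is that of a single initial conformer.

Next, how far has each changing bond come at the transition state, and where has the charge gone? Charges and Wiberg bond orders were computed with GFN2-xTB. The optimised structure has a bond order of 0.37 for N2-C9 at the transition state beside a bond order of 0.44 for C9-Br1. The substrate has given up charge at the transition state, and the fluorobenzyl bromide has taken up charge at the saddle point.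

What does the breaking bond measure? The computed geometries have C9-Br1 at 1.96 Å at the path's reactant end, and C9-Br1 measuring 2.57 Å at the saddle point. The guess of 2.50 Å for C9-Br1 lay 0.07 Å too short.

And the forming bond? The calculation sets N2-C9 measuring 1.95 Å at the saddle point beside an N2-C9 length of 1.48 Å at the product end. The blind guess of 2.07 Å for N2-C9 at the saddle point ended up 0.12 Å too long. The potential approximates ωB97M-V with def2-TZVPD.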